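Start with what sits at the reacting atoms in `O=[C:5]=[CH:9]c1cccs1.Fc1cc(F)cc([CH:8]=[O:4])c1>>O=[C:5]1[C@H:9](c2cccs2)[C@H:8](c2cc(F)cc(F)c2)[O:4]1`. On the left stands the ketene `O=[C:5]=[CH:9]c1cccs1`. Its C9 carries one hydrogen and a thiophene ring, bonded through the ring carbon next to sulfur. The thiophene ring has five atoms, four carbons and one sulfur. The neighbouring C5 carries neither hydrogen nor a carbon group: it has its double bond to C9, a double bond to its own oxygen, and nothing else. Beside the ketene stands the aldehyde `Fc1cc(F)cc([CH:8]=[O:4])c1`. Its C8 carries one hydrogen, the double bond to O4 and a benzene ring. That ring bears two fluorines, both meta to the ring carbon that holds C8, and the two ring positions next to that carbon bear hydrogen. O4 has C8 as its one partner. On the right stands `O=[C:5]1[C@H:9](c2cccs2)[C@H:8](c2cc(F)cc(F)c2)[O:4]1`.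

The step drawn here, read from left to right, is a [2+2] cycloaddition of a ketene with a carbonyl compound to a beta-lactone.

Now read the labels across the arrow. C9, the carbon with the thiophene ring, becomes bonded to C8, the carbon with the difluorinated benzene ring: C9-C8 forms. O4 becomes bonded to C5: C5-O4 forms. Those are the two new bonds of the step. Nothing breaks outright in the drawing. C9-C5 drops to a single bond. C8-O4 drops to a single bond. The oxygen on C5 stays doubly bonded on both sides of the arrow and ends up as the carbonyl oxygen of the product. The drawn product has a four-membered ring of three carbons and one oxygen. Going round it, the atoms run C5, C9, C8, O4 and back to C5. Every group stays on the atom where it started: the thiophene ring and one hydrogen on C9, the fluorinated ring and one hydrogen on C8. In the product these two carbons are neighbours, and both are drawn with a defined configuration. C8 now has single bonds to O4, C9, its hydrogen and its ring. How far have the two new bonds come at the saddle point of this step, and where does that stand among steps of the same class?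

At B3LYP-D3(BJ)/def2-SVP in the gas phase: electronic energies, counted from the complex of the two partners; a bond's progress is the share made of its change in Wiberg bond order between the path's two ends. 18.8 kcal/mol is the barrier, -22.3 kcal/mol the reaction energy. The saddle point has C9-C8 at 2.70 Å (bond order 0.13) and C5-O4 at 1.69 Å (bond order 0.52). The 342 steps of its class, computed alike, have a median of 34% for how far the two forming bonds have come at the saddle point, and eight of ten lie between 29% and 41%; here it is 32% on the mean: this step lies inside that span. These steps split at their median reaction energy, -30.7 kcal/mol: the more downhill half has its saddle points at a median of 32%, the other half at 36%: 4 points apart, the more downhill half the less far along, but step by step the tie is weak (a correlation of +0.33 between reaction energy and progress; under +0.50): in this class the two halves do not part clearly; this step is of the less downhill half. Its class beside two others computed alike, in the order of their median reaction energies; each gives that median and the median of how far the bonds have come at the saddle points: 233 steps of the kind a 1,3-dipolar cycloaddition of a diazo compound to an alkyne: -44.0 kcal/mol, 27%; this step's own class, 342 steps: -30.7 kcal/mol, 34%; 632 steps of the kind an electrocyclic ring opening of a cyclobutenone to a vinylketene: -1.5 kcal/mol, 59%. Eight of ten or more of the steps of this step's class keep within 7 points of its median; allow for as much on a next step of the class. With the geometries unchanged, a better level, ωB97M-V/def2-TZVP, gives this step a barrier of 25.8 kcal/mol and a reaction energy of -27.0 kcal/mol. At ωB97M-V/def2-TZVP the median reaction energy for this step's class would be about -34 kcal/mol in place of -30.7 kcal/mol.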